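Start with the bonds you have to make and break in `[H]/N=[C:7](\C)[C:8](=O)/[C:9](C)=[CH:4]/O>>[H]/N=[C:7](\C)[C:9]1(C)[C:8](=O)[CH:4]1O`: C8-C4 and C7-C9 form, and C8-C7 breaks. What is called its class here: steps of two public data sets, computed anew, whose bonds form, break and change in order between the same elements and in the same pattern as this one's. What do you have in the reactant? How many rings does it hold? None: it is an open chain, and along that chain you meet C7, C8, C9 and C4 in that order. C7 is an imine carbon: it carries a methyl group, a double bond to a nitrogen that bears one hydrogen, and a single bond to C8. C8 is a ketone carbon with its carbonyl oxygen, bonded to C7 on one side and to C9 on the other. C9 carries a methyl group of its own and a double bond to C4. And C4? It bears one hydrogen and a hydroxyl group, so C9 and C4 make up an enol. Which other bond does the step touch, then? C9-C4 drops to a single bond in the same step. What about the atoms around the four carbons? The nitrogen, the hydroxyl group and the carbonyl oxygen each stay on the carbon that bears them in the reactant, and no hydrogen changes its place. At the saddle point the reacting atoms form a ring of four atoms. What is new in the product? It holds a three-membered ring of C9, C8 and C4, a ketone with its carbonyl at C8. C9 now bears its methyl group and the imine carbon C7, and C4 bears its hydrogen and hydroxyl group as a member of the ring. Gas phase, electronic energies, barriers from the minimum at the reactant end of the path; the geometries come from B3LYP-D3(BJ)/def2-SVP. The barrier of this step: 97.5 kcal/mol at B3LYP/def2-SVP; 97.6 kcal/mol at B3LYP-D3(BJ)/def2-SVP; the move, +0.1 kcal/mol. The 256 steps of its class computed alike show -0.5 kcal/mol in the median for that change, eight of ten between -1.8 kcal/mol and +0.2 kcal/mol: this step lies inside that span. A small median move, -0.5 kcal/mol: what counts on a next step of this class computed alike is the allowance, 1.3 kcal/mol around the barrier at B3LYP/def2-SVP with the median added: it held in eight of ten or more of these steps. On this step itself 97.5 kcal/mol with the median added gives 97.0 kcal/mol, 0.6 kcal/mol from the 97.6 kcal/mol at B3LYP-D3(BJ)/def2-SVP: within that allowance; taken as it is, the barrier at B3LYP/def2-SVP misses that at B3LYP-D3(BJ)/def2-SVP by 0.1 kcal/mol; this step is one of the 256 steps counted.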